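`Fc1c(F)c(F)c([N+:7]([CH-:2][CH:5]=[CH2:9])=[CH2:1])c(F)c1F`

Four bonds are at stake here, C1-C9, C2-C5, N7-C1 and C5-C9, and you read them off the reaction as drawn: `Fc1c(F)c(F)c([N+:7]([CH-:2][CH:5]=[CH2:9])=[CH2:1])c(F)c1F>>Fc1c(F)c(F)c([N:7]2[CH:2]=[CH:5][CH2:9][CH2:1]2)c(F)c1F`. As drawn, from left to right, this step is a 1,5-electrocyclisation of a C-vinyl azomethine ylide.

What does the reactant hold? It is an open chain of five heavy atoms, running C1, N7, C2, C5, C9, with a pentafluorophenyl group on N7. Where are the formal charges? N7 is drawn with the positive one, and C2 with the negative one. C1 is a methylene end with two hydrogens, joined to N7 by a double bond. C2 carries one hydrogen and is joined to C5 by a single bond. C5 also carries one hydrogen, and its double bond runs to C9, the other methylene end.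

Which bond has to be made? C1-C9 is the one new bond, and it joins the two methylene ends of the chain. And which bonds have to be broken? None breaks outright, as N7 stays bonded to C1 and C5 stays bonded to C9. What you see instead are three changes of order: N7-C1 drops to a single bond, C5-C9 drops to a single bond, and C2-C5 rises to a double bond. The fluorinated ring carries no labels, and none of its bonds stands among these four.

What is new in the product? You now have a five-membered ring of N7, C2, C5, C9 and C1, with its one double bond between C2 and C5. C1 and C9 each bear two hydrogens, C2 and C5 one each, and the formal charges are gone.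

The geometries come from B3LYP-D3(BJ)/def2-SVP; the barriers, electronic energies in the gas phase, count from the reactant at its lowest located minimum. Between B3LYP-D3(BJ)/def2-SVP and B3LYP-D3(BJ)/def2-TZVP this step's barrier moves by +1.0 kcal/mol: from 8.8 kcal/mol to 9.8 kcal/mol. For that change the class's median is +0.5 kcal/mol over 93 steps computed alike; eight of ten lie between +0.3 kcal/mol and +1.0 kcal/mol; this step lies at the upper edge of that span. Between B3LYP-D3(BJ)/def2-SVP and B3LYP-D3(BJ)/def2-TZVP the class's median move is small, +0.5 kcal/mol: on a next step of this class computed alike it is the allowance that counts: 0.5 kcal/mol around the barrier at B3LYP-D3(BJ)/def2-SVP with the median added, as in eight of ten or more of these steps. On this step itself 8.8 kcal/mol with the median added gives 9.3 kcal/mol, 0.5 kcal/mol from the 9.8 kcal/mol at B3LYP-D3(BJ)/def2-TZVP: within that allowance; taken as it is, the barrier at B3LYP-D3(BJ)/def2-SVP misses that at B3LYP-D3(BJ)/def2-TZVP by 1.0 kcal/mol; this step is itself among the 93 steps counted.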